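`C[C:7]1(C)[S:5][CH:1]=[CH:6][CH:4]=[C:3]1c1cccc(C#N)c1`

You start with one bond: S5-C7 has to break. No new bond between two separate atoms has to form in this reaction. Here is one member of the family, drawn with its labels: `C[C:7]1(C)[S:5][CH:1]=[CH:6][CH:4]=[C:3]1c1cccc(C#N)c1>>C[C:7](C)=[C:3](c1cccc(C#N)c1)/[CH:4]=[CH:6]\[CH:1]=[S:5]`.

Read it from left to right. You have a six-membered ring holding one sulfur atom and five carbons, with two methyl groups on one of those carbons. That carbon is C7, and it is bonded to S5. When S5-C7 breaks, the ring opens to a chain. Now walk along the atoms and see what the drawing asks of them. C7-C3 rises to a double bond. C3-C4 drops to a single bond. C4-C6 rises to a double bond, C6-C1 drops to a single bond, and S5-C1 rises to a double bond. What you get on the right is an open chain with a carbon-sulfur double bond at one end and the two methyl groups on a carbon-carbon double bond at the other. All twelve members share this drawing, and all twelve use the same labels for these atoms.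

What changes from member to member? One group, and it stands on C3. C3 is the ring atom bonded to C7, the carbon that gives up S5, and it is also one end of the C3-C4 double bond of the ring. Take `C[C:7]1(C)[CH:3]=[CH:4][CH:6]=[CH:1][S:5]1`, where C3 bears hydrogen. Sort the others by the atom that touches C3. In `CO[C:3]1=[CH:4][CH:6]=[CH:1][S:5][C:7]1(C)C` that atom is an oxygen, in the methoxy group, and this is the one member joined through oxygen. The remaining ten are joined through carbon. Three of those ten carry no benzene ring: the isopropyl group, the trifluoromethyl group and the propanoyl group, whose carbonyl carbon is bonded to C3, as you can read in `CCC(=O)[C:3]1=[CH:4][CH:6]=[CH:1][S:5][C:7]1(C)C`. The other seven put a benzene ring on C3. There is the phenyl group itself. Then 3-cyanophenyl, 3-nitrophenyl and 3-chlorophenyl each carry one group on a meta carbon of that ring, and 3,5-difluorophenyl carries a fluorine on both meta carbons. In 4-nitrophenyl the group stands on the para carbon, and in `CC1(C)SC=CC=C1c1c(F)c(F)c(F)c(F)c1F` all five free ring carbons bear fluorine.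

How high is the climb to the transition state, and does the group on C3 move it? Barriers are counted from the reactant at its lowest located minimum; unless something else is named they are given in electronic energy, in the gas phase, at ωB97M-V/def2-TZVP//B3LYP-D3(BJ)/def2-SVP. Start with the benzene rings. The barrier in electronic energy above the reactant at its lowest located minimum at ωB97M-V/def2-TZVP//B3LYP-D3(BJ)/def2-SVP in the gas phase for the 3-cyanophenyl member, 30.8 kcal/mol, and that for the phenyl member, 30.7 kcal/mol, are about the same. The barrier in electronic energy above the reactant at its lowest located minimum at ωB97M-V/def2-TZVP//B3LYP-D3(BJ)/def2-SVP in the gas phase for the 3-chlorophenyl member, 30.8 kcal/mol, and that for the 3,5-difluorophenyl member, 30.7 kcal/mol, are about the same. Set hydrogen beside one of the nitro rings: the barrier in electronic energy above the reactant at its lowest located minimum at ωB97M-V/def2-TZVP//B3LYP-D3(BJ)/def2-SVP in the gas phase for the hydrogen member, 30.9 kcal/mol, and that for the 3-nitrophenyl member, 30.6 kcal/mol, are about the same. The pentafluorophenyl ring goes beside the propanoyl group: the barrier in electronic energy above the reactant at its lowest located minimum at ωB97M-V/def2-TZVP//B3LYP-D3(BJ)/def2-SVP in the gas phase for the pentafluorophenyl member, 30.2 kcal/mol, and that for the propanoyl member, 31.1 kcal/mol, are about the same. Next comes a 30.9 kcal/mol barrier in electronic energy above the reactant at its lowest located minimum at ωB97M-V/def2-TZVP//B3LYP-D3(BJ)/def2-SVP in the gas phase for the isopropyl member. Then you have a 31.6 kcal/mol barrier in electronic energy above the reactant at its lowest located minimum at ωB97M-V/def2-TZVP//B3LYP-D3(BJ)/def2-SVP in the gas phase for the 4-nitrophenyl member. After that stands a 31.9 kcal/mol barrier in electronic energy above the reactant at its lowest located minimum at ωB97M-V/def2-TZVP//B3LYP-D3(BJ)/def2-SVP in the gas phase for the trifluoromethyl member. And the group joined through oxygen? The highest barrier in electronic energy above the reactant at its lowest located minimum at ωB97M-V/def2-TZVP//B3LYP-D3(BJ)/def2-SVP in the gas phase in the series is 37.4 kcal/mol, for the methoxy member. The calculation finds a range of 7.2 kcal/mol between the lowest and the highest value of the barrier in electronic energy above the reactant at its lowest located minimum at ωB97M-V/def2-TZVP//B3LYP-D3(BJ)/def2-SVP in the gas phase in the series.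

Now leave the transition state aside and look at the two ends of the arrow. How far above the ring does the open chain lie? In rising order of the reaction energy in electronic energy between the separate, relaxed molecules of the two sides at ωB97M-V/def2-TZVP//B3LYP-D3(BJ)/def2-SVP in the gas phase: the hydrogen member, 17.2 kcal/mol; the phenyl member, 19.1 kcal/mol, and the 3-chlorophenyl member, 19.2 kcal/mol, and the 4-nitrophenyl member, 19.2 kcal/mol, and the isopropyl member, 19.2 kcal/mol, and the 3,5-difluorophenyl member, 19.4 kcal/mol, and the 3-cyanophenyl member, 19.4 kcal/mol, and the pentafluorophenyl member, 19.4 kcal/mol, and the 3-nitrophenyl member, 19.5 kcal/mol, about the same; the propanoyl member, 21.3 kcal/mol, and the trifluoromethyl member, 22.0 kcal/mol, about the same; the methoxy member, 23.9 kcal/mol. Does the reaction energy go along with the barrier here? Among the twelve members, in every pair that differs in both, the lower barrier in electronic energy above the reactant at its lowest located minimum at ωB97M-V/def2-TZVP//B3LYP-D3(BJ)/def2-SVP in the gas phase goes with the lower reaction energy between the separate, relaxed molecules of the two sides; in one further pair the barrier differs though the reaction energy does not.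

Turn now to the transition state itself and to the S5-C7 distance in each member. Begin this round with three members: S5-C7 at 2.77 Å at the transition state of the propanoyl member, S5-C7 at 2.72 Å at the transition state of the trifluoromethyl member and S5-C7 at 2.70 Å at the transition state of the methoxy member. Add S5-C7 at 2.66 Å at the transition state of the isopropyl member and S5-C7 at 2.65 Å at the transition state of the hydrogen member. Among the benzene rings the calculation has S5-C7 at 2.69 Å at the transition state of the pentafluorophenyl member, S5-C7 at 2.66 Å at the transition state of the 4-nitrophenyl member and S5-C7 at 2.65 Å at the transition state of the phenyl member. The rings with one group on a meta carbon give S5-C7 at 2.65 Å at the transition state of the 3-chlorophenyl member, S5-C7 at 2.65 Å at the transition state of the 3-cyanophenyl member and S5-C7 at 2.65 Å at the transition state of the 3-nitrophenyl member. The 3,5-difluorophenyl ring brings S5-C7 at 2.65 Å at the transition state of the 3,5-difluorophenyl member. And the S5-C7 distance at the transition state, does it go along with the barrier? Among the twelve members, in thirteen of the fourteen pairs that differ in both, the lower barrier in electronic energy above the reactant at its lowest located minimum at ωB97M-V/def2-TZVP//B3LYP-D3(BJ)/def2-SVP in the gas phase goes with the shorter S5-C7 distance at the transition state, in the other one with the longer; in four further pairs the barrier differs though that distance does not.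

Take one more look at the two atoms that part, this time at their charges. The bond orders are of Wiberg's kind, in the IAO basis and the charges are IAO charges, at B3LYP-D3(BJ)/def2-SVP. How far along the path do these saddle points stand? The transition state is late in all twelve members. How are S5 and C7 charged there? Compare three members, one from each of the groups you sorted. The methoxy member has S5 with a charge of -0.07 e at the transition state of the methoxy member and C7 with a charge of 0.09 e. For hydrogen you find S5 with a charge of -0.07 e at the transition state of the hydrogen member and C7 with a charge of 0.13 e. The propanoyl group gives S5 with a charge of -0.05 e at the transition state of the propanoyl member and C7 with a charge of 0.17 e.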